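I start with what is drawn. The dipole is `[CH2:5]=[N+:7](C)[N-:2]C(C)=O`. C5 is a methylene end, double-bonded to N7, which carries a methyl group and the positive charge. N2 carries the negative charge and an acetyl group. The alkene is `[CH2:8]=[CH:9]CC#N`. C8 is its terminal carbon. C9 bears a methylene group that leads on to the cyano group. C5-C9 forms. N2-C8 forms. C5-N7 drops to a single bond, and C9-C8 drops to a single bond. The product `CC(=O)N1C[C@H](CC#N)CN1C` holds a five-membered ring with two nitrogen atoms side by side. The transition state has the exo shape.

What would one guess from this alone? The forecaster reasoned that the acetyl group spreads the negative charge and should make the dipole reluctant. It thought that the cyano group, standing one carbon off the double bond, would leave the alkene almost unactivated. The forecaster concluded that the climb would be moderate to somewhat elevated. For the reaction energy, the forecaster argued that trading two pi bonds for two sigma bonds should release much energy. It expected the loss of the dipole's delocalisation to temper that release.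

Now I need an energy, and a convention for it: what follows is electronic energy at ωB97M-V/def2-TZVP on geometries from B3LYP-D3(BJ)/def2-SVP in the gas phase wherever nothing else is named, with each barrier counted from the separated molecules. For the saddle point the calculation finds an 11.6 kcal/mol barrier in electronic energy above the separated molecules at ωB97M-V/def2-TZVP//B3LYP-D3(BJ)/def2-SVP in the gas phase. The blind forecast of 17.0 kcal/mol for the barrier in electronic energy above the separated molecules at ωB97M-V/def2-TZVP//B3LYP-D3(BJ)/def2-SVP in the gas phase lies 5.4 kcal/mol over the calculated value. The other side of the step comes out as a -48.8 kcal/mol reaction energy in electronic energy between the separate, relaxed molecules of the two sides at ωB97M-V/def2-TZVP//B3LYP-D3(BJ)/def2-SVP in the gas phase. On that quantity, the blind forecast of -36.0 kcal/mol for the reaction energy in electronic energy between the separate, relaxed molecules of the two sides at ωB97M-V/def2-TZVP//B3LYP-D3(BJ)/def2-SVP in the gas phase lies 12.8 kcal/mol over the calculated value.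

That was one way to quote this saddle point. I walk through the other kinds of energy. Zero-point energy is the vibrational energy that a molecule keeps even in its lowest state. Adding it, I get a 12.9 kcal/mol barrier in electronic energy with zero-point energy above the separated molecules at ωB97M-V/def2-TZVP//B3LYP-D3(BJ)/def2-SVP in the gas phase. Next comes enthalpy: going from electronic energy to enthalpy at B3LYP-D3(BJ)/def2-SVP in the gas phase moves the barrier, counted from the separated molecules, by 0.8 kcal/mol, which counts as about the same. Then free energy, where going from electronic energy to free energy (harmonic, 1 atm) at B3LYP-D3(BJ)/def2-SVP in the gas phase raises the barrier, counted from the separated molecules, by 14.4 kcal/mol. With that correction the same saddle point stands as a 26.0 kcal/mol barrier in free energy (harmonic, 1 atm) above the separated molecules at ωB97M-V/def2-TZVP//B3LYP-D3(BJ)/def2-SVP in the gas phase. I change the handling of the low modes and obtain a 26.4 kcal/mol barrier in free energy (low modes after Grimme, 1 atm) above the separated molecules at ωB97M-V/def2-TZVP//B3LYP-D3(BJ)/def2-SVP in the gas phase. I keep that handling, change the standard state, and arrive at a 24.5 kcal/mol barrier in free energy (low modes after Grimme, 1 M) above the separated molecules at ωB97M-V/def2-TZVP//B3LYP-D3(BJ)/def2-SVP in the gas phase.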